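`Fc1ccc[n:2][c:1]1[N:4]=[N+:5]=[N-:6]>>Fc1ccc[n:2]2[n:6][n:5][n:4][c:1]12`

`CCc1ccc[n:2][c:1]1[N:4]=[N+:5]=[N-:6]>>CCc1ccc[n:2]2[c:1]1[n:4][n:5][n:6]2`

Read from left to right, both reactions drawn here are of one class: each is an azide-tetrazole ring closure.

The two starting materials differ at one place: the fluoro member carries a fluorine atom on the ring where the ethyl member carries an ethyl group. Everything else in the two drawings is the same. Each molecule is a pyridine with an azide on the carbon beside the ring nitrogen. In the labels, N2 is the ring nitrogen, C1 is the ring carbon bonded to it, and the azide chain runs from C1 through N4 and N5 out to the end nitrogen N6. N5 carries a formal plus charge and N6 a formal minus charge. In both reactions N2-N6 forms, and it is the one new bond in the drawing. No bond breaks as drawn. C1-N4 gains double-bond character. The changed group stands on the other ring neighbour of C1, which puts it next to C1 and two bonds from N2, on an atom that gains no bond. Each product has a five-membered ring of four nitrogens and one carbon, fused to the six-membered ring. The fluoro member gives the fused tetrazole bearing fluorine and the ethyl member the one bearing ethyl, each on the carbon bonded to C1.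

All barriers here are electronic energies in the gas phase; the geometries come from B3LYP-D3(BJ)/def2-SVP for both levels; the two barriers have the same kind of zero: the reactant at its lowest located minimum; gaps of 1.0 kcal/mol or less are left uncalled.

The fluoro member's barrier stands at 23.9 kcal/mol and the ethyl member's at 22.7 kcal/mol at M06-2X/def2-TZVP: the two lie 1.2 kcal/mol apart, and the ethyl member has the lower barrier.

At ωB97M-V/def2-TZVP the calculation gives 20.4 kcal/mol for the fluoro member and 19.3 kcal/mol for the ethyl member: the two lie 1.1 kcal/mol apart, and the ethyl member has the lower barrier.

Between M06-2X/def2-TZVP and ωB97M-V/def2-TZVP the two barriers move by -3.5 kcal/mol (the fluoro member) and -3.4 kcal/mol (the ethyl member); taken as the ethyl member's barrier less the fluoro member's, the gap is -1.2 kcal/mol at M06-2X/def2-TZVP and -1.1 kcal/mol at ωB97M-V/def2-TZVP, a move of 0.1 kcal/mol.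

For the 442 pairs counted in this class, which 386 reactions make up, a barrier's move has a median size of 3.5 kcal/mol, a gap's move one of 0.1 kcal/mol, and eight of ten gaps move by no more than 0.1 kcal/mol; of the 61 pairs whose gap is called at M06-2X/def2-TZVP, the order at ωB97M-V/def2-TZVP is the same in 54, the reverse in none and too close to call in 7; the count takes in this pair too.

When a further pair of the class is taken up, the estimate of the gap at ωB97M-V/def2-TZVP is the gap at M06-2X/def2-TZVP, to within 0.1 kcal/mol in eight cases of ten; the barriers themselves move at least twice as far: 3.5 kcal/mol in the median against 0.1 kcal/mol; these numbers are on the change of level alone, not on how true either level is.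

This pair's own move of the gap, 0.1 kcal/mol, lies within the 0.1 kcal/mol that covers eight cases of ten; and the order stands: the lower barrier is the ethyl member's at M06-2X/def2-TZVP and at ωB97M-V/def2-TZVP.

How often such an estimate holds was counted on some computed cases of the class; for further cases it may hold less often.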